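`CS[C:6](=[S:5])[O:4][c:7]1ccccc1-c1ccc(Br)cc1>>CS[C:6]([S:5][c:7]1ccccc1-c1ccc(Br)cc1)=[O:4]`

`CS[C:6](=[S:5])[O:4][c:7]1ccccc1-c1ccoc1>>CS[C:6]([S:5][c:7]1ccccc1-c1ccoc1)=[O:4]`

The two reactions shown share their class: either one, taken from left to right as drawn, is a 1,3 shift of an aryl group from oxygen to sulfur in O-aryl thiono compounds.

Both reactions share the same four labelled atoms and the same benzene ring. In each, C6 carries a methylsulfanyl group on both sides of the arrow, and C7 is a carbon of the benzene ring. The left-hand side of the 4-bromophenyl member and that of the 3-furyl member each hold an O-aryl thiono compound: C6 is double-bonded to S5 and single-bonded to O4, and O4 links C6 to C7. Each right-hand side holds an isomer of that compound, in which O4 is double-bonded to C6 and S5 links C6 to C7. The right-hand side has the new bond C7-S5, and C7-O4 is lost. O4-C6 rises to a double bond, and C6-S5 drops to a single bond. The one group that is changed stands on the ring carbon next to C7, on both sides of each reaction, and it is bonded to none of O4, C6 and S5. In the 4-bromophenyl member this group is a six-membered carbon ring with bromine opposite the point of attachment. In the 3-furyl member it is a five-membered ring containing one oxygen, attached through a carbon that is not adjacent to that oxygen.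

Both reaction energies are defined alike: the difference between the reactant and the product, each at its lowest located minimum, with the left-hand side subtracted; the structures of reactants and products were optimised once, in the gas phase, and both media use them; only the medium changes; the reaction energies stay electronic and at B3LYP-D3(BJ)/def2-SVP; reaction energies are ranked with their signs, the more negative being the lower, and not ranked at 1.0 kcal/mol or less apart.

The reaction energies in the gas phase are -12.8 kcal/mol (the 4-bromophenyl member) and -11.4 kcal/mol (the 3-furyl member), so that the 4-bromophenyl member lies 1.4 kcal/mol lower.

In a conductor-like polarizable continuum model of toluene, -12.3 kcal/mol is computed as the reaction energy of the 4-bromophenyl member, -11.4 kcal/mol as that of the 3-furyl member; neither is named as the lower, since 0.9 kcal/mol is too close to call.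

Subtracting the 4-bromophenyl member's reaction energy from the 3-furyl member's gives the energy of a formal exchange: the 3-furyl member's reaction forwards, the 4-bromophenyl member's backwards.

From the gas phase to the conductor-like model of toluene, +0.5 kcal/mol is the shift of the 4-bromophenyl member's reaction energy and 0.0 kcal/mol that of the 3-furyl member's; with its sign, the difference is +1.4 kcal/mol before and +0.9 kcal/mol after the change, 0.5 kcal/mol apart.

The count for this class covers 160 pairs built from 145 reactions: a reaction energy shifts by 0.3 kcal/mol in the median, a difference by 0.1 kcal/mol (sizes only); eight in ten differences change by 0.3 kcal/mol at most; 60 pairs can be ranked in the gas phase, and in the conductor-like model of toluene the ranking is unchanged in 53, reversed in none and lost, as too close, in 7; this pair is one of the pairs counted for the class.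

For a pair of the class that was not counted, estimate the difference in the conductor-like model of toluene by the one in the gas phase; eight times out of ten the two lie within 0.3 kcal/mol; the lower member stays the lower in 53 of 60 pairs that can be ranked; a difference changes by 0.1 kcal/mol in the median, a reaction energy on its own shifts by 0.3 kcal/mol: at least twice as much; the accuracy of the continuum model is not what these counts test.

In this pair the difference changes by 0.5 kcal/mol, outside the rule's 0.3 kcal/mol; the ranking that can be given in the gas phase, with the 4-bromophenyl member lower, is too close to call in the conductor-like model of toluene.

How often such an estimate holds was counted on some computed cases of the class; for further cases it may hold less often.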